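The reaction as drawn is `F[C:1]([CH:8]=[CH2:6])=[CH2:3].O=[N+]([O-])/[CH:5]=[CH:4]/C(F)(F)F>>O=[N+]([O-])[C@H:5]1[CH2:6][CH:8]=[C:1](F)[CH2:3][C@@H:4]1C(F)(F)F`. In the open chain of C3, C1, C8 and C6, fluorine sits on C1, one of the two inner carbons, and C3 and C6 are the methylene ends. On the other molecule the nitro group stands on C5 and the trifluoromethyl group on C4, and these two carbons share a double bond. Two bonds form, C6-C5 and C3-C4, and the product carries a six-membered ring. C5-C4 drops to a single bond, C6-C8 drops to a single bond, C1-C3 drops to a single bond, and C8-C1 rises to a double bond. In the product the nitro and trifluoromethyl groups stand on the neighbouring ring carbons C5 and C4, and the fluorine stays on C1.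

The step drawn here, read from left to right, is a Diels-Alder reaction.

In the calculation the transition state is endo, and its reacting atoms form a ring of six atoms. How high is the barrier to this saddle point? From which starting point is it counted, and how far does the number move with the level of theory and the medium?

For what comes, the level is ωB97M-V/def2-TZVP//B3LYP-D3(BJ)/def2-SVP in the gas phase, the energies are given in electronic energy and a barrier is counted from the separated molecules, unless something else is named. The step then has a barrier that comes to 13.2 kcal/mol above the separated molecules, in electronic energy at ωB97M-V/def2-TZVP//B3LYP-D3(BJ)/def2-SVP in the gas phase.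

The separated molecules are one starting point. The two partners also form a complex, the minimum at the reactant end of the path, and that minimum is a starting point of its own. From it the saddle point has a barrier that comes to 15.3 kcal/mol above the complex of the two partners, in electronic energy at ωB97M-V/def2-TZVP//B3LYP-D3(BJ)/def2-SVP in the gas phase. The two zeros can be set side by side once more: counted from the complex of the two partners the barrier in electronic energy at B3LYP-D3(BJ)/def2-SVP in the gas phase is 4.2 kcal/mol higher than counted from the separated molecules. One caution: in a basis of this size each partner borrows the other's basis functions once the two are close, which lowers the complex and the transition state by a few kcal/mol against the separated molecules (basis-set superposition).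

What happens to the number when the geometries stay in place and only the level changes? On the geometries optimised at B3LYP-D3(BJ)/def2-SVP, the saddle point's and those of the minima on both sides, the barrier in electronic energy above the separated molecules in the gas phase comes to 5.5 kcal/mol at B3LYP-D3(BJ)/def2-SVP, 15.3 kcal/mol at B3LYP/6-31G(d), 10.7 kcal/mol at B3LYP-D3(BJ)/def2-TZVP, 12.1 kcal/mol at ωB97X-D/6-311+G(d,p) and 13.2 kcal/mol at ωB97M-V/def2-TZVP. Three of these levels can also be read as a shift against the level of the geometries. In electronic energy in the gas phase, the change from B3LYP-D3(BJ)/def2-SVP to B3LYP/6-31G(d)//B3LYP-D3(BJ)/def2-SVP raises the barrier, counted from the separated molecules, by 9.8 kcal/mol. Likewise, in electronic energy in the gas phase, the change from B3LYP-D3(BJ)/def2-SVP to B3LYP-D3(BJ)/def2-TZVP//B3LYP-D3(BJ)/def2-SVP raises the barrier, counted from the separated molecules, by 5.2 kcal/mol. And in electronic energy in the gas phase, the change from B3LYP-D3(BJ)/def2-SVP to ωB97X-D/6-311+G(d,p)//B3LYP-D3(BJ)/def2-SVP raises the barrier, counted from the separated molecules, by 6.6 kcal/mol.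

The last thing to vary is the medium, and the calculation has four continuum models for it. First, the barrier, counted from the separated molecules, moves by 0.2 kcal/mol on the way from the gas phase into a conductor-like polarizable continuum model of toluene, at B3LYP-D3(BJ)/def2-SVP, in electronic energy: the two values count as about the same. Second, the barrier, counted from the separated molecules, moves by 0.3 kcal/mol on the way from the gas phase into the SMD (solvation model based on density) continuum model of toluene, at B3LYP-D3(BJ)/def2-SVP, in electronic energy: the two values count as about the same. Third, the barrier, counted from the separated molecules, moves by 0.5 kcal/mol on the way from the gas phase into a conductor-like polarizable continuum model of acetonitrile, at B3LYP-D3(BJ)/def2-SVP, in electronic energy: the two values count as about the same. Fourth, the barrier, counted from the separated molecules, falls by 1.2 kcal/mol on the way from the gas phase into the SMD (solvation model based on density) continuum model of acetonitrile, at B3LYP-D3(BJ)/def2-SVP, in electronic energy.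

Where does the step lead? The step shows a reaction energy of -52.1 kcal/mol between the minima at the two ends of the path, in electronic energy at ωB97M-V/def2-TZVP//B3LYP-D3(BJ)/def2-SVP in the gas phase. The path also shows a reaction energy of -50.4 kcal/mol between the minima at the two ends of the path, in electronic energy at B3LYP-D3(BJ)/def2-SVP in the gas phase.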